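`[CH:2]#[N+:1][S-:8].C[C:4](C)=[N:7]CC#N>>C[C:4]1(C)[S:8][N:1]=[CH:2][N:7]1CC#N`

`C[C:2]#[N+:1][S-:8].C[C:4](C)=[N:7]CC#N>>C[C:2]1=[N:1][S:8][C:4](C)(C)[N:7]1CC#N`

Taken from left to right as drawn, the one reaction is a 1,3-dipolar cycloaddition of a nitrile sulfide to an imine and so is the other.

Both members start from the same imine, `C[C:4](C)=[N:7]CC#N`, whose C4 carries two methyl groups and whose N7 carries a cyanomethyl group. Its partner on the left-hand side is a nitrile sulfide: `[CH:2]#[N+:1][S-:8]` in the hydrogen member, `C[C:2]#[N+:1][S-:8]` in the methyl member. In each of these, C2 is triply bonded to N1, N1 bears a formal positive charge, and the terminal S8 bears a formal negative charge. On the right-hand side of each reaction stands one neutral molecule with a five-membered ring: `C[C:4]1(C)[S:8][N:1]=[CH:2][N:7]1CC#N` in the hydrogen member, `C[C:2]1=[N:1][S:8][C:4](C)(C)[N:7]1CC#N` in the methyl member. Two bonds are new on that side: C2-N7 forms and S8-C4 forms. As drawn, C2-N1 goes from a triple to a double bond, N7-C4 drops to a single bond, and the formal charges on N1 and S8 are gone. The one group changed is the substituent on C2: a hydrogen atom in the hydrogen member, a methyl group in the methyl member. On each side it sits directly on an atom whose bonds change: on the left on C2 of the nitrile sulfide, bonded to N1; on the right on the same C2, now a ring carbon between N1 and N7. The new C2-N7 bond starts at the carbon that bears the group; the new S8-C4 bond has N1 and N7 between it and C2.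

Right-hand side less left-hand side, taken between the separate, relaxed molecules of the two sides: that is either member's reaction energy; lower means further towards the negative; at 1.0 kcal/mol or less apart, two reaction energies are too close to call; in the solvent model no structure is relaxed again: reactants and products stand as optimised in the gas phase; what is compared throughout is the electronic reaction energy at B3LYP-D3(BJ)/def2-SVP.

Taken in the gas phase, the reaction energy is -43.4 kcal/mol in the hydrogen member's case and -40.9 kcal/mol in the methyl member's; the hydrogen member's reaction energy is the lower of the two, by 2.5 kcal/mol.

In a conductor-like polarizable continuum model of acetonitrile the hydrogen member shows a reaction energy of -41.9 kcal/mol, the methyl member one of -37.3 kcal/mol: a difference of 4.6 kcal/mol, and the hydrogen member lies lower.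

The difference, the methyl member's reaction energy less the hydrogen member's, is itself a reaction energy: that of a formal exchange, the methyl member's reaction run forwards and the hydrogen member's run backwards.

As the medium changes, the hydrogen member's reaction energy shifts by +1.5 kcal/mol, the methyl member's by +3.6 kcal/mol: the difference goes from +2.5 kcal/mol to +4.6 kcal/mol, a change of 2.1 kcal/mol.

Within the class (67 counted pairs from 56 reactions), the median shift of a reaction energy is 2.6 kcal/mol in size, the median change of a difference 1.8 kcal/mol; eight in ten differences change by 2.4 kcal/mol or less; of 51 pairs with a lower member in the gas phase, that member is still the lower in the conductor-like model of acetonitrile in 48, the other one in 1, and the call is too close in 2; that count includes this pair.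

If a further pair from the class is to be judged, the difference in the gas phase is kept as the estimate in the conductor-like model of acetonitrile, with 2.4 kcal/mol either way covering eight cases out of ten; in 48 of the 51 ranked pairs the lower member stays the same; one reaction energy alone shifts by 2.6 kcal/mol in the median, more than the 1.8 kcal/mol of a difference but short of double; whether the continuum model is right in itself, these counts do not say.

This pair's own difference changes by 2.1 kcal/mol between the two settings, within the rule's 2.4 kcal/mol; the hydrogen member stays the lower member, in the gas phase and in the conductor-like model of acetonitrile.

How often such an estimate holds was counted on some computed cases of the class; for further cases it may hold less often.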